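A: Start with the ring of `C[C@H:5]1[CH:4]=[C:7](C2CCC2)[CH2:8][C:2](=O)[O:3]1`, which has six members; `C[C@@H:5]1[CH:4]=[C:7](C2CCC2)[CH2:8][C:2](=O)[O:3]1` is its mirror image. C5 carries a methyl group and one hydrogen, and it is bonded to the ring oxygen O3. C2 is the carbonyl carbon on the other side of O3. C7 carries the cyclobutyl group, C4 is its alkene partner and carries one hydrogen, and C8 is the methylene between C7 and C2.

B: Which atom is the stereocentre?

A: C5, and it is the only one in the molecule. The drawn diene has no stereocentre at all.

B: What has to change in the ring?

A: C8-C2 breaks and C5-O3 breaks. O3-C2 rises to a double bond, and carbon dioxide leaves. C8-C7 rises to a double bond, C4-C5 rises to a double bond, and C7-C4 drops to a single bond. The methyl group stays on C5 and the cyclobutyl group stays on C7.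

B: Both mirror images have that same list of bonds. Where is the fork?

A: In the geometry of the C4-C5 double bond of the diene. One path is the E-alkene path, `C[C@H:5]1[CH:4]=[C:7](C2CCC2)[CH2:8][C:2](=O)[O:3]1>>C/[CH:5]=[CH:4]/[C:7](C1CCC1)=[CH2:8].O=[C:2]=[O:3]`. The other is the Z-alkene path, `C[C@@H:5]1[CH:4]=[C:7](C2CCC2)[CH2:8][C:2](=O)[O:3]1>>C/[CH:5]=[CH:4]\[C:7](C1CCC1)=[CH2:8].O=[C:2]=[O:3]`. The two paths are drawn from mirror images of the lactone, but the hand is arbitrary: either enantiomer can take either path.

B: What would one expect from the structures alone?

A: The forecaster pictured that the geometry at C5 would fix the geometry of the C4-C5 double bond. It reasoned that the methyl group would sit outward on the E-alkene path and inward on the Z-alkene path.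

B: What would the inward site bring with it?

A: The forecaster thought that an inward methyl group would come close to the hydrogen on C8. It reasoned that the inward site would be pseudo-axial, and that the lactone would already disfavour that site at its lowest located minimum. The forecaster expected that the E-alkene path would have the lower barrier. It judged that the penalty for the inward methyl group would be that of one methyl group against one hydrogen.

B: Now the energies. Barriers are counted from the reactant at its lowest located minimum; unless something else is named they are given in electronic energy, in the gas phase, at ωB97M-V/def2-TZVP//B3LYP-D3(BJ)/def2-SVP.

A: The blind forecast that the E-alkene path would have the lower barrier holds: the barrier in electronic energy above the reactant at its lowest located minimum at ωB97M-V/def2-TZVP//B3LYP-D3(BJ)/def2-SVP in the gas phase on the Z-alkene path, 47.1 kcal/mol, is higher than that on the E-alkene path, 38.4 kcal/mol.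

B: And the size of the gap?

A: The blind forecast of 3.0 kcal/mol for the gap by which the E-alkene path would lie below the other, both barriers taken in electronic energy above the reactant at its lowest located minimum at ωB97M-V/def2-TZVP//B3LYP-D3(BJ)/def2-SVP in the gas phase, came out 5.7 kcal/mol too small.

B: Set the two paths side by side for me.

A: In the calculation, the barrier in electronic energy above the reactant at its lowest located minimum at ωB97M-V/def2-TZVP//B3LYP-D3(BJ)/def2-SVP in the gas phase of the Z-alkene path lies 8.7 kcal/mol above that of the E-alkene path. The E-alkene path is favoured over the Z-alkene path, of the paths computed.

B: Where do the two saddle points stand on the way from the lactone to the diene and carbon dioxide?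

A: The bond orders are of Wiberg's kind, in the IAO basis, at B3LYP-D3(BJ)/def2-SVP. As for the place on the path, the transition state is central in both paths.

B: Which of the two breaking bonds has moved further at each saddle point?

A: C5-O3 is further along than C8-C2 at the E-alkene transition state, and at the Z-alkene transition state, C8-C2 is less advanced than C5-O3.

B: Do the two paths part company in how far those bonds have come?

A: The two paths are about the same in the mean share of their change in bond order that the two breaking bonds have made, the share of its change in bond order that C8-C2 has made, the share of its change in bond order that C5-O3 has made and the synchronicity, all at the transition state.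

B: What about the product side, with the diene and carbon dioxide apart?

A: There, the reaction energy in electronic energy between the separate, relaxed molecules of the two sides at ωB97M-V/def2-TZVP//B3LYP-D3(BJ)/def2-SVP in the gas phase on the Z-alkene path, 7.1 kcal/mol, is higher than that on the E-alkene path, 4.1 kcal/mol.

B: And the barriers at the level used for the geometries?

A: The barrier in electronic energy above the reactant at its lowest located minimum at B3LYP-D3(BJ)/def2-SVP in the gas phase on the E-alkene path, 33.0 kcal/mol, is lower than that on the Z-alkene path, 40.6 kcal/mol.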